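The forecaster's first thought went to the sulfur atom, and to what that atom would do to the oxygen-oxygen bond of the other molecule. The step as drawn is `C[S:3]C1CC1.Clc1ccc([C:5](=[O:1])[O:8][OH:2])cc1>>C[S@:3](C1CC1)=[O:2].Clc1ccc([C:5]([OH:1])=[O:8])cc1`. The step drawn here, read from left to right, is an oxidation of a sulfide or thiophene at sulfur by a peracid. Partner A is `C[S:3]C1CC1`, which bears S3, and partner B is `[O:1]=[C:5]([O:8][OH:2])c1ccc(Cl)cc1`, which bears O1, O2, C5, H2 and O8. The drawing settles the bookkeeping. S3 carries a methyl group and a three-membered ring. O2 sits at the end of the chain from C5 through O8, and it holds H2. Two bonds form, S3-O2 and H2-O1, and two break, O2-H2 and O2-O8.

The forecaster reasoned that S3 would attack O2 along the axis of O2-O8. It reasoned that the methyl and cyclopropyl groups would make S3 a good nucleophile and leave the approach open. The forecaster expected the para chlorine to make O2 more electrophilic and to ease the transfer somewhat. The forecaster argued that a weak oxygen-oxygen bond traded for a strong sulfur-oxygen bond should make the step strongly exothermic. That release should place the transition state toward the reactant side, with O2-O8 partly stretched and S3-O2 still long. The forecaster expected H2 to stay mostly on O2 at that point. The forecaster concluded that the transition state would be early, and it guessed one figure for the barrier and one for each of those two lengths.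

A sceptic wants the saddle point itself before any of that. Is there one saddle point between the two ends of the path? The calculation locates a transition state with a single imaginary frequency of 311i cm-1. Along the path the bonds change in one stage.

How high does that saddle point stand, and how much energy does the whole step release? What follows is electronic energy at ωB97M-V/def2-TZVP on geometries from B3LYP-D3(BJ)/def2-SVP in the gas phase wherever nothing else is named, with each barrier counted from the complex of the two partners. For the whole step the calculation reports a reaction energy in electronic energy between the minima at the two ends of the path at ωB97M-V/def2-TZVP//B3LYP-D3(BJ)/def2-SVP in the gas phase that comes to -54.8 kcal/mol. For the climb to the saddle point the computed value is a barrier in electronic energy above the complex of the two partners at ωB97M-V/def2-TZVP//B3LYP-D3(BJ)/def2-SVP in the gas phase that comes to 18.1 kcal/mol. The blind forecast of 12.0 kcal/mol for the barrier in electronic energy above the complex of the two partners at ωB97M-V/def2-TZVP//B3LYP-D3(BJ)/def2-SVP in the gas phase lies 6.1 kcal/mol under the calculated value.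

What goes into that climb? Reaching the saddle-point shape costs each partner something. The electronic distortion energy of partner B at B3LYP-D3(BJ)/def2-SVP in the gas phase, 21.2 kcal/mol, is larger than that of partner A, 0.6 kcal/mol. Opposite this stands an electronic interaction energy of -21.4 kcal/mol between the two distorted partners at the transition state at B3LYP-D3(BJ)/def2-SVP in the gas phase. Which frontier orbitals have to be compared? The pair to look at is the HOMO of partner A at -5.9 eV at B3LYP-D3(BJ)/def2-SVP and the LUMO of partner B at -2.1 eV at B3LYP-D3(BJ)/def2-SVP. Which pairing lies closer? The gap from the HOMO of partner A to the LUMO of partner B at B3LYP-D3(BJ)/def2-SVP, 3.8 eV, is smaller than the gap from the HOMO of partner B to the LUMO of partner A at B3LYP-D3(BJ)/def2-SVP, 8.5 eV.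

Now the geometry, one bond at a time. How far apart do sulfur and oxygen still stand? The optimised structure has an S3-O2 distance of 2.23 Å at the transition state, on the way to an S3-O2 distance of 1.53 Å at the product end of the path. The blind forecast of 2.05 Å for S3-O2 at the transition state is 0.18 Å shorter than the calculated value. And the peroxide link? The path starts with an O2-O8 distance of 1.42 Å at the reactant end of the path and passes through an O2-O8 distance of 1.77 Å at the transition state. The forecast of 1.85 Å for O2-O8 is 0.08 Å longer than the calculated value and counts as a hit. Where is the proton at this point? H2-O1 at the transition state, 1.72 Å, is longer than O2-H2, 1.00 Å.

Distances need a companion measure before anything can be said of progress. The bond orders are of Wiberg's kind, in the IAO basis and the charges are IAO charges, at B3LYP-D3(BJ)/def2-SVP. At the saddle point the calculation assigns a bond order of 0.39 for S3-O2 at the transition state and a bond order of 0.56 for O2-O8. The carbon framework of the acid shows a bond order of 1.27 for O8-C5 and a bond order of 1.58 for C5-O1. The charges need both ends of the comparison, and sulfur has 0.13 e on S3 at the reactant end of the path against 0.39 e on S3 at the transition state. The departing oxygen has -0.16 e on O8 at the reactant end of the path against -0.33 e on O8 at the transition state.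

Which atoms move in the imaginary mode? Of the stretching of the four forming and breaking bonds in the imaginary mode, S3-O2 makes up 52%, and of the stretching of the four forming and breaking bonds in the imaginary mode, O2-O8 makes up 45%. What of the sequence? Along the path S3-O2 changes before O2-H2, and along the path O2-O8 changes before O2-H2. Along the path H2-O1 and O2-H2 change together. How far has each bond come? S3-O2 has covered 33% of the way to its product bond order at the transition state, and O2-O8 has covered 42% of the way to its product bond order. H2-O1 has covered 12% of the way to its product bond order, and O2-H2 has covered 1% of the way to its product bond order. The four forming and breaking bonds have made 22% of their change in bond order on average. The blind forecast that the transition state would be early holds: this is an early transition state.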